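Groups at the reacting atoms first, read off `COC(OC)[C:1](=[C:9]=[O:8])[C:6](C)=[O:7].C[C:10]#[CH:5]>>COC(OC)[c:1]1[c:9](=[O:8])[c:10](C)[cH:5][o:7][c:6]1C`. In the alpha-oxoketene, C1 bears a dimethoxymethyl group and is joined by a double bond to C9, and C9 is joined by a double bond to O8. The neighbour of C1 on its other side is C6, the carbonyl carbon of an acetyl group: C6 bears a methyl group and a double bond to O7. The step drawn here, read from left to right, is a [4+2] cycloaddition of an alpha-oxoketene with an alkyne to a 4H-pyran-4-one.

The alkyne partner is propyne: C10 bears a methyl group, C5 bears a hydrogen, and a triple bond joins the two. The alpha-oxoketene brings the four-atom chain O7, C6, C1, C9, with a double bond at each end and a single bond in the middle. The alkyne brings its two carbons, C10 and C5, which add across the ends of that chain.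

Two bonds form. O7-C5 joins the acetyl oxygen to the alkyne carbon with the hydrogen. C9-C10 joins the ketene carbon to the alkyne carbon with the methyl group. The drawn bond orders around them change as well. C6-C1 rises to a double bond. O7-C6 drops to a single bond. C1-C9 drops to a single bond. C5-C10 drops to a double bond. O8 stays on C9 as a carbonyl oxygen, drawn with a double bond on both sides of the arrow.

New in the product is a six-membered ring of five carbons and one oxygen, O7. The ring carbonyl at C9 lies between C1, with its dimethoxymethyl group, and C10, with its methyl group, while C6 keeps its methyl group and C5 its hydrogen.

Both barriers count from the separated molecules, at B3LYP-D3(BJ)/def2-SVP in the gas phase, with geometries and harmonic frequencies of that level; in this class two molecules meet at the saddle point. Zero-point energy is what a molecule's vibrations keep at absolute zero; a barrier takes in its change from starting point to saddle point. In electronic energy 17.9 kcal/mol, with zero-point energy 19.2 kcal/mol: this reaction's correction comes to +1.3 kcal/mol. 239 reactions of the class are counted: their median correction is +1.0 kcal/mol, and four of five run from +0.7 kcal/mol to +1.3 kcal/mol. Adding 1.0 kcal/mol to the electronic barrier of each of these reactions gave the one with zero-point energy to within 0.3 kcal/mol in at least four cases in five: the margin to keep. Here: 18.9 kcal/mol by the sum, 19.2 kcal/mol by the calculation: 0.3 kcal/mol apart, inside the margin. With the geometries unchanged, a better level, ωB97M-V/def2-TZVP, gives this step an electronic barrier of 25.5 kcal/mol.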